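In `COc1ccc([NH2+:6][BH3-:8])cc1.C[N:1]=[CH2:7]>>COc1ccc([NH:6][BH2:8])cc1.C[NH:1][CH3:7]` two bonds have to form, H6-N1 and H8-C7, and two have to break, H6-N6 and B8-H8. Trust nothing that the drawing cannot show, and begin with what it does show. The molecule on the left is a ring bearing a methoxy group, with N6 on the ring and B8 joined to N6. N6 carries a formal positive charge and two hydrogens, H6 among them; B8 carries a formal negative charge and three hydrogens, H8 among them. The other molecule is an imine: N1 holds a methyl group and is double-bonded to C7, a methylene end. So H6 has to travel from N6 to N1, and H8 from B8 to C7. C7-N1 drops to a single bond. On the right of the arrow, N6 keeps one hydrogen and stays joined to B8, B8 keeps two hydrogens, and N1 has two carbons and the former H6 as neighbours. As drawn, from left to right, this step is a transfer of two hydrogens from an amine borane to an imine.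

The drawing leaves open what the passage costs and in what sequence these bonds move. A sceptic wants distances, and wants each one from the calculation. Bond orders are Wiberg bond orders in the IAO basis. Unless something else is named, barriers are counted from the complex of the two partners and given in electronic energy, in the gas phase, at B3LYP-D3(BJ)/def2-SVP.

How far does H6 stand from N1, and H8 from C7? In the calculation, the point at 4% of the stretch of the path in which the bonds change has an electronic energy at B3LYP-D3(BJ)/def2-SVP in the gas phase of 7.9 kcal/mol above the complex of the two partners, with 1.61 Å for H6-N1 (bond order 0.18), 2.24 Å for H8-C7 (0.03), 1.07 Å for H6-N6 (0.71), 1.23 Å for B8-H8 (0.94).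

Where does the transition state lie? The transition state comes at 34% of the stretch of the path in which the bonds change. How high is it? The climb to it comes to a barrier of 17.0 kcal/mol at B3LYP-D3(BJ)/def2-SVP in the gas phase, in electronic energy, above the complex of the two partners. A second calculation has a barrier of 21.8 kcal/mol at ωB97M-V/def2-TZVP//B3LYP-D3(BJ)/def2-SVP in the gas phase, in electronic energy, above the complex of the two partners. And how far have the bonds themselves changed there? The four forming and breaking bonds have made 37% of their change in bond order at the transition state, on average: by that measure (under 40% early, over 60% late) it is early; where it lies on the way, in per cent of the stretch, is another measure.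

Which of the two new bonds has come further, H6-N1 or H8-C7? At the transition state, H8-C7 is less advanced than H6-N1. And the two bonds at H6, H6-N6 and H6-N1? H6-N6 and H6-N1 are about equally far along at the transition state. And the two at H8, B8-H8 and H8-C7? B8-H8 and H8-C7 are about equally far along at the transition state.

Do the bonds change together or one after the other? Along the path H6-N1 changes before H8-C7, and along the path H6-N6 changes before B8-H8. At what place in the stretch does each new bond reach its midpoint? H6-N1 is half changed at 32% of the stretch of the path in which the bonds change, and H8-C7 is half changed at 58% of that stretch. And the two bonds that break? H6-N6 is half changed at 31% of that stretch, and B8-H8 is half changed at 56% of that stretch. The path runs in one stage.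

Which nitrogen holds H6 at the next point, and how much of B8-H8 is left? The point at 49% of the stretch of the path in which the bonds change has an electronic energy at B3LYP-D3(BJ)/def2-SVP in the gas phase of 13.7 kcal/mol above the complex of the two partners, with 1.06 Å for H6-N1 (bond order 0.73), 1.71 Å for H8-C7 (0.31), 1.66 Å for H6-N6 (0.15), 1.39 Å for B8-H8 (0.61). The point at 49% of that stretch is not the path's end: its energy stands 40.4 kcal/mol above the minimum at the product end of the path. The calculation closes on a -26.7 kcal/mol reaction energy at B3LYP-D3(BJ)/def2-SVP in the gas phase, in electronic energy, between the minima at the two ends of the path.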